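Student: How close does a forecast made from the drawn structures alone come to the calculated transition state of this carbon shift?

Let us begin with what the forecaster could see, and what not. It had the reactant `[H]/N=[CH:2]\[C:3](=C)/[C:5](N)=[CH:9]/C` and the product `[H]/N=[CH:2]\[CH:9](C)[C:5](N)=[C:3]=C`, the list of bonds that change, and the method to be used. It had no energy, no length and no bond order from the calculation. The drawings say this much. C2 is the carbon of the imine group, and in the reactant it is bonded to C3. C3 is bonded to C5, which bears the amino group, and C5 is bonded to C9, which bears a methyl group. In the step C3-C2 breaks and C2-C9 forms. The imine carbon thus moves from one end of the three-carbon chain C3, C5, C9 to the other end. The reacting atoms C2, C3, C5 and C9 form a ring of four atoms at the transition state.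

Now the reasoning. The forecaster reasoned that a shift of a carbon group along three atoms should be costly in itself. It expected the amino group on C5 to steady positive character in the chain while C3-C2 stretches, and it expected the imine to spread the extra electron density on the migrating carbon. The forecaster concluded that this help should bring the barrier down from a very high value. The forecaster judged that the product should be poorer in energy than the reactant, since a conjugated array would be given up for an allene. It reasoned that such a climb should push the transition state toward the product side, that is, make it late. For the two partial bonds it pictured an open, ion-pair-like arrangement, and it expected both to be long, with C2-C9 the shorter of the two.

Turn to the geometry of the saddle point, starting with the new bond. The optimised structure has C2-C9 measuring 1.84 Å at the transition state. On this distance, the forecast of 2.12 Å for C2-C9 was 0.28 Å too long. The bond that is given up comes next: the same structure shows C3-C2 measuring 1.88 Å. The forecast of 2.28 Å for C3-C2 was 0.40 Å too long.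

The next question is how far along the path the saddle point lies. One convention is needed for that: bond orders are Wiberg bond orders in the IAO basis and charges are IAO charges. In these terms, C2-C9 stands at 57% of its change in bond order at the transition state, and C3-C2 stands at 52% of its change in bond order. As for the place of the saddle point, the blind forecast that the transition state would be late does not hold: the saddle point is central.

What remains is the height of the climb. Here too a convention comes before the number: the level is B3LYP-D3(BJ)/def2-SVP in the gas phase and the energies are given in electronic energy, unless something else is named; a barrier is counted from the minimum at the reactant end of the path. The calculation finds a 78.5 kcal/mol barrier in electronic energy above the minimum at the reactant end of the path at B3LYP-D3(BJ)/def2-SVP in the gas phase. Set against that value, the blind forecast of 38.0 kcal/mol for the barrier in electronic energy above the minimum at the reactant end of the path at B3LYP-D3(BJ)/def2-SVP in the gas phase was 40.5 kcal/mol too low.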